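The bonds to be made and broken can be read off `C[Si](C)(C)C[C:7](/[CH:3]=[C:8](/C)[O:9][SiH3:2])=[O:1]>>C[Si](C)(C)C/[C:7](=[CH:3]/[C:8](C)=[O:9])[O:1][SiH3:2]`: O1-Si2 forms and O9-Si2 breaks. The step drawn here, read from left to right, is a 1,5-shift of a silyl group between the two oxygens of a silyl enol ether of a 1,3-dicarbonyl compound.

What else has to change along the chain between the two oxygens? Silicon starts on O9, which is bonded to C8, and ends on O1, which is bonded to C7. C7-C3 rises to a double bond, and C8-O9 rises to a double bond. O1-C7 drops to a single bond, and C3-C8 drops to a single bond. C8 bears a methyl group, while C7 bears a methylene carrying the trimethylsilyl group, so the two ends of the path are different molecules.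

How high is the saddle point that carries silicon across? Barriers are counted from the reactant at its lowest located minimum; unless something else is named they are given in electronic energy, in the gas phase, at ωB97M-V/def2-TZVP//B3LYP-D3(BJ)/def2-SVP. The calculation gives a barrier of 4.5 kcal/mol in electronic energy above the reactant at its lowest located minimum at ωB97M-V/def2-TZVP//B3LYP-D3(BJ)/def2-SVP in the gas phase.

Is that the one number for this saddle point, or does it move with the kind of energy? Zero-point energy is the first term to bring in, and with it the step has a barrier of 4.3 kcal/mol in electronic energy with zero-point energy above the reactant at its lowest located minimum at ωB97M-V/def2-TZVP//B3LYP-D3(BJ)/def2-SVP in the gas phase. Going from electronic energy to electronic energy with zero-point energy at B3LYP-D3(BJ)/def2-SVP in the gas phase moves the barrier, counted from the reactant at its lowest located minimum, by 0.2 kcal/mol, which counts as about the same.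

What does enthalpy make of the same saddle point? Here the step shows a barrier of 3.9 kcal/mol in enthalpy above the reactant at its lowest located minimum at ωB97M-V/def2-TZVP//B3LYP-D3(BJ)/def2-SVP in the gas phase. Going from electronic energy to enthalpy at B3LYP-D3(BJ)/def2-SVP in the gas phase moves the barrier, counted from the reactant at its lowest located minimum, by 0.6 kcal/mol, which counts as about the same.

And free energy? The same step now carries a barrier of 4.6 kcal/mol in free energy (harmonic, 1 atm) above the reactant at its lowest located minimum at ωB97M-V/def2-TZVP//B3LYP-D3(BJ)/def2-SVP in the gas phase. Going from electronic energy to free energy (harmonic, 1 atm) at B3LYP-D3(BJ)/def2-SVP in the gas phase moves the barrier, counted from the reactant at its lowest located minimum, by 0.1 kcal/mol, which counts as about the same.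

Does the treatment of the low modes change this picture? The alternative treatment yields a barrier of 4.6 kcal/mol in free energy (low modes after Grimme, 1 atm) above the reactant at its lowest located minimum at ωB97M-V/def2-TZVP//B3LYP-D3(BJ)/def2-SVP in the gas phase.

One choice remains open, the standard state. The standard state of the free energy of a dissolved species is the reference concentration at which that species is counted. On this footing the harmonic treatment yields a barrier of 4.6 kcal/mol in free energy (harmonic, 1 M) above the reactant at its lowest located minimum at ωB97M-V/def2-TZVP//B3LYP-D3(BJ)/def2-SVP in the gas phase. The treatment of the low modes named before yields a barrier of 4.6 kcal/mol in free energy (low modes after Grimme, 1 M) above the reactant at its lowest located minimum at ωB97M-V/def2-TZVP//B3LYP-D3(BJ)/def2-SVP in the gas phase.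

Where does the step lead? The step has a 0.9 kcal/mol reaction energy in electronic energy between the minima at the two ends of the path at ωB97M-V/def2-TZVP//B3LYP-D3(BJ)/def2-SVP in the gas phase. The path shows a 0.6 kcal/mol reaction energy in electronic energy between the minima at the two ends of the path at B3LYP-D3(BJ)/def2-SVP in the gas phase.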